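`O=[c:2]1[o:1][n:6][c:8]([CH2:7]c2ccc(-c3ccco3)cc2)[o:5]1`

The reactant is a five-membered ring of C2, O1, N6, C8 and O5. C2 carries an exocyclic carbonyl oxygen and stands between the two ring oxygens O1 and O5. N6 stands between O1 and C8, which places a nitrogen-oxygen single bond in the ring. C8 bears the ring's one carbon substituent, the methylene carbon C7, and C7 is joined to a benzene ring with a furan ring at its para position. The reaction as drawn is `O=[c:2]1[o:1][n:6][c:8]([CH2:7]c2ccc(-c3ccco3)cc2)[o:5]1>>O=[C:2]=[O:1].c1coc(-c2ccc([CH2:7][N:6]=[C:8]=[O:5])cc2)c1`. The step drawn here, read from left to right, is a loss of carbon dioxide from a dioxazolone to an isocyanate (the Lossen type). As drawn, one bond forms, C7-N6, and three break: C7-C8, N6-O1 and C2-O5. C7 thus moves from C8 to N6. C2, O1 and the carbonyl oxygen leave as carbon dioxide, while C8-O5 rises to a double bond in the isocyanate.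

The forecaster reasoned that the path would start by loosening the ring. C2 should separate from O5 as the carbon dioxide unit straightens, and N6-O1 should stretch along with it. The migration of C7 from C8 to N6 should come only once N6 had become electron-deficient. C2-O5 should therefore change before C7-N6 forms. The forecaster expected two stages, a ring-opening stage and then a migration stage. With the ring cleavage ahead of the migration, the transition state should sit in the middle of the overall coordinate. The forecaster inferred a value for the barrier from the weak nitrogen-oxygen bond in the ring.

Energies are given in electronic energy at B3LYP-D3(BJ)/def2-SVP in the gas phase, unless something else is named, and a barrier is counted from the minimum at the reactant end of the path. By bond order is meant the Wiberg bond order in the IAO basis, by charge the IAO charge. Where on the path does the transition state lie? The transition state comes at 35% of the stretch of the path in which the bonds change. Attention belongs on the ring bonds N6-O1 and C2-O5 and on the bonds at C7 there: 35% into the stretch of the path in which the bonds change, the electronic energy at B3LYP-D3(BJ)/def2-SVP in the gas phase stands at 37.0 kcal/mol above the minimum at the reactant end of the path; C7-N6 is 2.24 Å long (bond order 0.12), C7-C8 is 1.58 Å long (0.80), N6-O1 is 1.94 Å long (0.35), C2-O5 is 2.14 Å long (0.19). The climb to this saddle point comes out as a barrier of 41.9 kcal/mol in electronic energy above the minimum at the reactant end of the path at ωB97M-V/def2-TZVP//B3LYP-D3(BJ)/def2-SVP in the gas phase. Beside it stands a barrier of 37.0 kcal/mol in electronic energy above the minimum at the reactant end of the path at B3LYP-D3(BJ)/def2-SVP in the gas phase. The blind forecast of 31.0 kcal/mol for the barrier in electronic energy above the minimum at the reactant end of the path at B3LYP-D3(BJ)/def2-SVP in the gas phase was 6.0 kcal/mol too low. Now the position of the transition state: the blind forecast that the transition state would be central holds: the four forming and breaking bonds have made 44% of their change in bond order at the transition state, on average: by that measure (under 40% early, over 60% late) it is central; where it lies on the way, in per cent of the stretch, is another measure.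

Do the bonds change together or one after the other? The blind forecast that C2-O5 would change before C7-N6 along the path holds: along the path C2-O5 changes before C7-N6. In the ring, C2-O5 is half changed at 17% of the stretch of the path in which the bonds change, and N6-O1 is half changed at 29% of that stretch. At C7, C7-C8 is half changed at 54% of that stretch, and C7-N6 is half changed at 67% of that stretch. As for the shape of the profile, the blind forecast that the path would run in two stages does not hold: the path runs in one stage.

Then the view turns to C7-N6 and C7-C8: 76% into the stretch of the path in which the bonds change, the electronic energy at B3LYP-D3(BJ)/def2-SVP in the gas phase stands at 4.5 kcal/mol above the minimum at the reactant end of the path; C7-N6 is 1.83 Å long (bond order 0.61), C7-C8 is 1.96 Å long (0.20), N6-O1 is 2.58 Å long (0.00), C2-O5 is 2.52 Å long (0.02). The point at 76% of that stretch is not the path's end: its energy stands 49.1 kcal/mol above the minimum at the product end of the path. The step has a reaction energy of -44.6 kcal/mol in electronic energy between the minima at the two ends of the path at B3LYP-D3(BJ)/def2-SVP in the gas phase.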